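`N#CC/[CH:1]=[CH:3]/[CH2:6][O:4][CH:9]=[CH2:8]>>N#CC[C@@H:1]([CH2:8][CH:9]=[O:4])[CH:3]=[CH2:6]`

`FC(F)(F)O/[CH:1]=[CH:3]/[CH2:6][O:4][CH:9]=[CH2:8]>>FC(F)(F)O[C@@H:1]([CH2:8][CH:9]=[O:4])[CH:3]=[CH2:6]`

One class holds both reactions shown: taken from left to right as drawn, either one is a Claisen-type [3,3]-sigmatropic rearrangement of an allyl vinyl or allyl aryl ether, sulfide or amine.

One group is changed between the two reactions: the cyanomethyl member has a cyanomethyl group on C1, bound through its methylene carbon, and the trifluoromethoxy member has a trifluoromethoxy group on C1, bound through its oxygen. On the left-hand side of each reaction stands an open-chain allyl vinyl ether. Its oxygen, O4, carries a vinyl group made up of C9 and C8 and an allyl chain running from C6 through C3 to C1, with the double bond between C3 and C1. On the right-hand side of each stands an open-chain aldehyde: O4 is the carbonyl oxygen on C9, C8 links C9 to C1, and C3 and C6 make up a terminal vinyl group on C1. In both reactions C8-C1 is a new bond and O4-C6 is lost. C9-O4 and C6-C3 each rise to a double bond, while C8-C9 and C3-C1 each drop to a single bond. The changed group sits directly on C1, an atom whose bonds change, on both sides. On the left-hand side C1 is a doubly bonded alkene carbon carrying one hydrogen; on the right-hand side it is a stereocentre bearing C8, C3, the changed group and one hydrogen.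

Lower means more negative or less positive, and a lower member is named only where the two differ by more than 1.0 kcal/mol; right-hand side less left-hand side, taken between the reactant and the product, each at its lowest located minimum: that is either member's reaction energy; structures are not part of the comparison: reactants and products are the gas-phase ones in both media; the level B3LYP-D3(BJ)/def2-SVP and electronic energy are common to the four reaction energies.

For the reaction energy in the gas phase the calculation returns -17.5 kcal/mol for the cyanomethyl member and -17.0 kcal/mol for the trifluoromethoxy member, 0.5 kcal/mol from each other: no lower member is named.

The cyanomethyl member has a reaction energy of -17.5 kcal/mol in a conductor-like polarizable continuum model of acetonitrile, the trifluoromethoxy member one of -18.9 kcal/mol; the two differ by 1.4 kcal/mol, with the trifluoromethoxy member the lower.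

The difference, the trifluoromethoxy member's reaction energy less the cyanomethyl member's, is what a formal exchange would cost or give: the trifluoromethoxy member's reaction forwards together with the cyanomethyl member's backwards.

Putting the conductor-like model of acetonitrile in place of the gas phase shifts the cyanomethyl member's reaction energy by 0.0 kcal/mol and the trifluoromethoxy member's by -1.9 kcal/mol: the difference goes from +0.5 kcal/mol to -1.4 kcal/mol, a change of 1.9 kcal/mol.

The count for this class covers 1,477 pairs built from 1,515 reactions: by size, reaction energies shift by 1.1 kcal/mol in the median and differences change by 0.5 kcal/mol; eight in ten differences change by no more than 1.1 kcal/mol; 1,083 pairs can be ranked in the gas phase, and in the conductor-like model of acetonitrile the ranking is unchanged in 952, reversed in none and lost, as too close, in 131; the pairs counted for the class include this pair.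

For one more pair from the class, the difference in the gas phase serves as the estimate in the conductor-like model of acetonitrile, to within 1.1 kcal/mol eight times out of ten; the ranking is kept in 952 of 1,083 ranked pairs; single reaction energies are shifted at least twice as much, 1.1 kcal/mol against 0.5 kcal/mol in the median; agreement between the two settings is counted; the accuracy of the continuum model is a separate matter.

The rule, applied to this pair, misses by 1.9 kcal/mol, outside the 1.1 kcal/mol allowed; and a ranking is possible in the conductor-like model of acetonitrile (the trifluoromethoxy member lower) but not in the gas phase.

How often such an estimate holds was counted on some computed cases of the class; for further cases it may hold less often.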